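I start with the drawing: `COC(=O)O[C:2](=[CH2:3])[CH-:7][N+:9](C)=[CH2:8]>>COC(=O)O[C:2]1=[CH:7][N:9](C)[CH2:8][CH2:3]1`. On the left, C2 carries a methyl carbonate group through an oxygen, and a double bond to the methylene end C3. Next to C2 sits C7, a carbon with one hydrogen and the formal negative charge. C7 is bonded to N9, which holds the formal positive charge and a methyl group. N9 is double-bonded to the second methylene end, C8. So the chain runs C3, C2, C7, N9, C8, with a methylene carbon at each end. The product as drawn has a five-membered ring holding one nitrogen, and it carries no formal charges.

Now I read the changes off the two sides. C8-C3 forms. C2-C3 drops to a single bond. C7-C2 rises to a double bond. N9-C8 drops to a single bond.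

As drawn, from left to right, this step is a 1,5-electrocyclisation of a C-vinyl azomethine ylide.

What is open? How high is the saddle point above the reactant? Does one saddle point give one number, or several, once I change the kind of energy? I hold the saddle point fixed and change only the bookkeeping.

Barriers are counted from the reactant at its lowest located minimum; unless something else is named they are given in electronic energy, in the gas phase, at ωB97M-V/def2-TZVP//B3LYP-D3(BJ)/def2-SVP. My reference is a barrier of 9.0 kcal/mol in electronic energy above the reactant at its lowest located minimum at ωB97M-V/def2-TZVP//B3LYP-D3(BJ)/def2-SVP in the gas phase. I commit to that number and walk through the kinds of energy, one at a time.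

Zero-point energy comes in next. With it, the saddle point stands at a barrier of 8.9 kcal/mol in electronic energy with zero-point energy above the reactant at its lowest located minimum at ωB97M-V/def2-TZVP//B3LYP-D3(BJ)/def2-SVP in the gas phase.

Enthalpy is my next stop. The enthalpy of activation is what it costs in heat, at constant pressure, to bring the reactant up to the saddle point. Here the calculation has a barrier of 8.5 kcal/mol in enthalpy above the reactant at its lowest located minimum at ωB97M-V/def2-TZVP//B3LYP-D3(BJ)/def2-SVP in the gas phase.

Now I move to free energy. I write down a barrier of 9.2 kcal/mol in free energy (harmonic, 1 atm) above the reactant at its lowest located minimum at ωB97M-V/def2-TZVP//B3LYP-D3(BJ)/def2-SVP in the gas phase.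

The low modes are the next switch. Their treatment gives a barrier of 9.3 kcal/mol in free energy (low modes after Grimme, 1 atm) above the reactant at its lowest located minimum at ωB97M-V/def2-TZVP//B3LYP-D3(BJ)/def2-SVP in the gas phase.

The standard state is the last switch. With harmonic modes I note a barrier of 9.2 kcal/mol in free energy (harmonic, 1 M) above the reactant at its lowest located minimum at ωB97M-V/def2-TZVP//B3LYP-D3(BJ)/def2-SVP in the gas phase. With the Grimme treatment I note a barrier of 9.3 kcal/mol in free energy (low modes after Grimme, 1 M) above the reactant at its lowest located minimum at ωB97M-V/def2-TZVP//B3LYP-D3(BJ)/def2-SVP in the gas phase.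

I turn to where the step leads, the closed ring.

The path has a reaction energy in electronic energy between the minima at the two ends of the path at B3LYP-D3(BJ)/def2-SVP in the gas phase that comes to -36.7 kcal/mol.

The path has a reaction energy in electronic energy between the minima at the two ends of the path at ωB97M-V/def2-TZVP//B3LYP-D3(BJ)/def2-SVP in the gas phase that comes to -41.9 kcal/mol.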